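Reading `COC[N:3]=[N+:9]=[N-:4].CCO[C:1](C)=[CH2:8]>>CCO[C@:1]1(C)[N:3](COC)[N:9]=[N:4][CH2:8]1` from the left, the methoxymethyl group sits on N3, the azide nitrogen at one end of the chain, while N4 at the other end carries no group and N9 stands between them. On the alkene, C1 holds an ethoxy group and a methyl group, and C8 is a bare methylene end. As drawn, from left to right, this step is a 1,3-dipolar cycloaddition of an azide to an alkene.

Two bonds form, N3-C1 and N4-C8, and they close a product ring of five atoms: C1, N3, N9, N4 and C8. C1-C8 drops to a single bond, and N3-N9 drops to a single bond too. The ethoxy and methyl groups stay on C1, and the methoxymethyl group stays on N3, now a ring nitrogen.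

At the saddle point the reacting atoms form a ring of five atoms. That saddle point and the minima on both sides were optimised at B3LYP-D3(BJ)/def2-SVP, and each other level named below is a single point on those structures. For someone planning this reaction, how high is the climb from the two separate molecules to that saddle point? And how far does the figure differ from level to level?

Unless the sentence names something else, read every energy as electronic energy at B3LYP-D3(BJ)/def2-SVP in the gas phase and every barrier as measured from the separated molecules. Start with the differences and take the basis set first: with B3LYP-D3(BJ)/def2-SVP as the reference, B3LYP-D3(BJ)/def2-TZVP//B3LYP-D3(BJ)/def2-SVP gives a barrier, counted from the separated molecules, that is 6.1 kcal/mol higher, in electronic energy in the gas phase. Then comes a change of functional and basis set at once: with B3LYP-D3(BJ)/def2-SVP as the reference, ωB97X-D/6-311+G(d,p)//B3LYP-D3(BJ)/def2-SVP gives a barrier, counted from the separated molecules, that is 6.5 kcal/mol higher, in electronic energy in the gas phase.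

The barriers themselves come in the same order. At the geometry's own level the calculation has a 13.8 kcal/mol barrier above the separated molecules, in electronic energy at B3LYP-D3(BJ)/def2-SVP in the gas phase. Next stands a 19.9 kcal/mol barrier above the separated molecules, in electronic energy at B3LYP-D3(BJ)/def2-TZVP//B3LYP-D3(BJ)/def2-SVP in the gas phase. Last comes a 20.3 kcal/mol barrier above the separated molecules, in electronic energy at ωB97X-D/6-311+G(d,p)//B3LYP-D3(BJ)/def2-SVP in the gas phase.

Now the other end of the step, the ring product against the two starting molecules. For that pair the calculation has a -29.5 kcal/mol reaction energy between the separate, relaxed molecules of the two sides, in electronic energy at B3LYP-D3(BJ)/def2-SVP in the gas phase. Next stands a -21.6 kcal/mol reaction energy between the separate, relaxed molecules of the two sides, in electronic energy at B3LYP-D3(BJ)/def2-TZVP//B3LYP-D3(BJ)/def2-SVP in the gas phase. Last comes a -33.0 kcal/mol reaction energy between the separate, relaxed molecules of the two sides, in electronic energy at ωB97X-D/6-311+G(d,p)//B3LYP-D3(BJ)/def2-SVP in the gas phase.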